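How high is the barrier in `CO[C:8](=[O:2])[N:4](C)[SiH3:5]>>CO/[C:8]([O:2][SiH3:5])=[N:4]\C`, and what does the transition state look like?

Let us begin with what a forecaster could see before any calculation, and what not. It had the two structures, the list of bonds that change, the level and the medium; it had no number at all. So read the structures with it. On the left, N4 carries a methyl group, the silyl group through Si5, and C8. C8 carries a methoxy group and a double bond to O2. On the right, Si5 sits on O2, and N4 is joined to C8 by a double bond. So Si5-O2 forms and Si5-N4 breaks, while N4-C8 rises to a double bond and C8-O2 drops to a single bond.

As drawn, from left to right, this step is a 1,3-shift of a silyl group from nitrogen to oxygen.

Now follow the reasoning of somebody with only this in hand. The forecaster pictured silicon bound at once to N4 and O2 in a ring closed through C8. It reasoned that silicon would tolerate five neighbours in a trigonal bipyramid, and mistakenly put both oxygen and nitrogen at the apical sites, though in so small a ring only one of them can be apical. It thought that this arrangement should ease the climb. It expected the three hydrogens on silicon to make that atom more accepting of the incoming oxygen. The forecaster argued that the methoxy group and the methylated nitrogen would feed electron density toward C8. It reasoned that the electrons should then already be spread over O2, C8 and N4. It thought that N4-C8 should readily gain double-bond character as silicon left, and that this would smooth the reorganisation. It guessed a single value for the barrier. It also guessed a length for each of the two bonds at silicon. It expected Si5-N4 to be stretched from its normal length at the saddle point. It expected Si5-O2 to be of comparable length, and slightly shorter because oxygen should bind silicon more tightly. It concluded that silicon should sit nearly equidistant from N4 and O2, and that the transition state should be central.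

Turn now to the calculation, one question at a time. One convention comes ahead of the energies: what follows is electronic energy at ωB97M-V/def2-TZVP on geometries from B3LYP-D3(BJ)/def2-SVP in the gas phase wherever nothing else is named, with each barrier counted from the reactant at its lowest located minimum. The transition state carries a single imaginary frequency of 261i cm-1, and the path runs in one stage. The step costs a barrier of 17.9 kcal/mol in electronic energy above the reactant at its lowest located minimum at ωB97M-V/def2-TZVP//B3LYP-D3(BJ)/def2-SVP in the gas phase. The blind forecast of 20.0 kcal/mol for the barrier in electronic energy above the reactant at its lowest located minimum at ωB97M-V/def2-TZVP//B3LYP-D3(BJ)/def2-SVP in the gas phase lies 2.1 kcal/mol over the calculated value. The step as a whole comes with a reaction energy in electronic energy between the separate, relaxed molecules of the two sides at ωB97M-V/def2-TZVP//B3LYP-D3(BJ)/def2-SVP in the gas phase that comes to 12.1 kcal/mol.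

Next, the two bonds at silicon, taken one by one. The bond to nitrogen shows an Si5-N4 distance of 1.78 Å at the reactant end of the path and an Si5-N4 distance of 2.03 Å at the transition state. The forecast of 2.05 Å for Si5-N4 is 0.02 Å longer than the calculated value and counts as a hit. The bond to oxygen shows an Si5-O2 distance of 1.72 Å at the product end of the path and an Si5-O2 distance of 1.93 Å at the transition state. The forecast of 1.98 Å for Si5-O2 is 0.05 Å longer than the calculated value and counts as a hit.

How far have the bonds come at the saddle point? To read that, note that bond orders are Wiberg bond orders in the IAO basis and charges are IAO charges, at B3LYP-D3(BJ)/def2-SVP. The bonds at silicon stand as Si5-O2 with a bond order of 0.45 at the transition state and Si5-N4 with a bond order of 0.45. The carbon frame shows N4-C8 with a bond order of 1.48 and C8-O2 with a bond order of 1.24. Among the charges stand 0.76 e on Si5 at the reactant end of the path and 0.81 e on Si5 at the transition state. Next to these stand -0.45 e on N4 at the reactant end of the path and -0.39 e on N4 at the transition state. Then come -0.51 e on O2 at the reactant end of the path and -0.56 e on O2 at the transition state. Of the stretching of the two forming and breaking bonds in the imaginary mode, Si5-O2 makes up 54%, and of the stretching of the two forming and breaking bonds in the imaginary mode, Si5-N4 makes up 46%. Si5-O2 has made 61% of its change in bond order at the transition state, and Si5-N4 has made 49% of its change in bond order. The two forming and breaking bonds have made 55% of their change in bond order on average. As to the look of the saddle point, the blind forecast that the transition state would be central holds: the transition state is central.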